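`CC/[CH:5]=[N+:1](/C)[O-:9].FC(F)(F)C[C:7]#[CH:4]>>CC[C@H:5]1[N:1](C)[O:9][CH:4]=[C:7]1CC(F)(F)F`

`C=C/[CH:5]=[N+:1](/C)[O-:9].FC(F)(F)C[C:7]#[CH:4]>>C=C[C@@H:5]1[N:1](C)[O:9][CH:4]=[C:7]1CC(F)(F)F`

One class holds both reactions shown: taken from left to right as drawn, either one is a 1,3-dipolar cycloaddition of a nitrone to an alkyne.

Same in both the ethyl member and the vinyl member: the left-hand side holds a nitrone and an alkyne, and the alkyne is identical. Its C4 is the terminal carbon, with one hydrogen; its C7 carries a methylene group that ends in a trifluoromethyl group. In the nitrone, C5 is double-bonded to N1, and N1 bears a methyl group and O9, with a formal positive charge on N1 and a formal negative charge on O9. The right-hand side of each member is one molecule, with a five-membered ring running C5, N1, O9, C4, C7 and back to C5. Two bonds are new there: C5-C7 and O9-C4. C5-N1, double on the left, is a single bond on the right; C7-C4, triple on the left, is a double bond on the right. The formal charges on N1 and O9 are gone. The one group that is changed sits on C5: an ethyl group in the ethyl member, a vinyl group in the vinyl member. On the left it is attached directly to C5, an atom whose bonds change, and on the right it is still on C5, now a ring carbon bonded to C7 and N1.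

Either member's reaction energy is a difference between the separate, relaxed molecules of the two sides: right-hand side less left-hand side; the structures of reactants and products were optimised once, at B3LYP-D3(BJ)/def2-SVP, and both levels use them; only the level changes; the reaction energies stay electronic and in the gas phase; lower means more negative or less positive, and a lower member is named only where the two differ by more than 1.0 kcal/mol.

At B3LYP-D3(BJ)/def2-SVP, -51.4 kcal/mol is computed as the reaction energy of the ethyl member, -45.6 kcal/mol as that of the vinyl member; the difference comes to 5.8 kcal/mol, and the lower value belongs to the ethyl member.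

Taken at B3LYP-D3(BJ)/def2-TZVP, the reaction energy is -43.0 kcal/mol in the ethyl member's case and -37.4 kcal/mol in the vinyl member's: the ethyl member is lower in reaction energy by 5.6 kcal/mol.

On paper, the vinyl member's reaction forwards and the ethyl member's backwards add up to an exchange, whose energy is the vinyl member's reaction energy less the ethyl member's.

Putting B3LYP-D3(BJ)/def2-TZVP in place of B3LYP-D3(BJ)/def2-SVP shifts the ethyl member's reaction energy by +8.4 kcal/mol and the vinyl member's by +8.2 kcal/mol: the difference goes from +5.8 kcal/mol to +5.6 kcal/mol, a change of 0.2 kcal/mol.

In this class, where 482 pairs of 461 reactions are counted, by size, reaction energies shift by 7.5 kcal/mol in the median and differences change by 0.6 kcal/mol; eight in ten differences change by no more than 1.1 kcal/mol; a lower member is named at B3LYP-D3(BJ)/def2-SVP in 315 pairs; at B3LYP-D3(BJ)/def2-TZVP that member stays lower in 285, gives way in none, and the call is too close in 30; this pair was itself counted for the class.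

For one more pair from the class, take the difference at B3LYP-D3(BJ)/def2-TZVP to be its value at B3LYP-D3(BJ)/def2-SVP: within 1.1 kcal/mol of that value eight times out of ten; the lower member stays the lower in 285 of 315 pairs that can be ranked; a difference changes by 0.6 kcal/mol in the median, a reaction energy on its own shifts by 7.5 kcal/mol: at least twice as much; whether either level is right in itself, these counts do not say.

This pair: a change of 0.2 kcal/mol in the difference, within the 1.1 kcal/mol that covers eight pairs in ten; and the ethyl member keeps the lower reaction energy from B3LYP-D3(BJ)/def2-SVP to B3LYP-D3(BJ)/def2-TZVP.

How often such an estimate holds was counted on some computed cases of the class; for further cases it may hold less often.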